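`C[C@@:5]12C(C=O)=[C:4](C)[C@@H:2]([N:9]=[N:7]1)[N:6]=[N:8]2`

Look at the two bridgeheads, class. C5 carries a methyl group, and C2 carries a hydrogen. Next to C2 sits C4 with a second methyl group, and the carbon between C4 and C5 bears the aldehyde group. Two nitrogen-nitrogen bridges span C2 and C5: N6 and N8 make up one, N9 and N7 the other. Here is the reaction as drawn: `C[C@@:5]12C(C=O)=[C:4](C)[C@@H:2]([N:9]=[N:7]1)[N:6]=[N:8]2>>C[c:5]1c(C=O)[c:4](C)[cH:2][n:9][n:7]1.[N:6]#[N:8]`. As drawn, from left to right, this step is a retro-Diels-Alder loss of dinitrogen from the bicyclic adduct of an azine and an alkyne.

What must happen? You can read it off the drawing. C5-N8 breaks and N6-C2 breaks, so N6 and N8 leave as dinitrogen. The bridge of N9 and N7 stays behind in the product ring, and the two methyl groups and the aldehyde group stay on that ring too.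

How high would you place this step with only the structures in hand? The forecaster reasoned that the breaking bridgehead single bonds would be weak. It expected an early transition state with partial triple-bond character already in place. A low barrier should then result. And what about the far end of the path? The forecaster argued that forming the dinitrogen triple bond would release a great deal of energy. It also thought that the ring left behind would add to that release as it flattened. The reaction energy should therefore be very large and negative.

Now for the calculation. Energies are given in electronic energy at ωB97M-V/def2-TZVP//B3LYP-D3(BJ)/def2-SVP in the gas phase and a barrier is counted from the reactant at its lowest located minimum, unless something else is named. For this saddle point, the calculation finds a barrier that comes to 1.9 kcal/mol in electronic energy above the reactant at its lowest located minimum at ωB97M-V/def2-TZVP//B3LYP-D3(BJ)/def2-SVP in the gas phase. The blind forecast of 9.0 kcal/mol for the barrier in electronic energy above the reactant at its lowest located minimum at ωB97M-V/def2-TZVP//B3LYP-D3(BJ)/def2-SVP in the gas phase was 7.1 kcal/mol too high.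

From where do you start the count? The other starting point here gives a barrier that comes to 1.9 kcal/mol in electronic energy above the minimum at the reactant end of the path at ωB97M-V/def2-TZVP//B3LYP-D3(BJ)/def2-SVP in the gas phase.

Next, hold the geometries still and change the method. One set of structures, the saddle point and the minima on both sides as optimised at B3LYP-D3(BJ)/def2-SVP, gives a barrier in electronic energy above the reactant at its lowest located minimum in the gas phase of 1.5 kcal/mol at B3LYP-D3(BJ)/def2-SVP, 1.3 kcal/mol at B3LYP/6-31G(d), 2.3 kcal/mol at ωB97X-D/def2-TZVP and 1.9 kcal/mol at ωB97M-V/def2-TZVP. Taking the methods pair by pair, going from B3LYP-D3(BJ)/def2-SVP to B3LYP/6-31G(d)//B3LYP-D3(BJ)/def2-SVP, in electronic energy in the gas phase, moves the barrier, counted from the reactant at its lowest located minimum, by 0.2 kcal/mol: the two values count as about the same. Likewise, going from B3LYP-D3(BJ)/def2-SVP to ωB97X-D/def2-TZVP//B3LYP-D3(BJ)/def2-SVP, in electronic energy in the gas phase, moves the barrier, counted from the reactant at its lowest located minimum, by 0.8 kcal/mol: the two values count as about the same.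

Where does the step lead? The two ends of the path show a reaction energy that comes to -59.5 kcal/mol in electronic energy between the minima at the two ends of the path at B3LYP-D3(BJ)/def2-SVP in the gas phase. They also show a reaction energy that comes to -61.4 kcal/mol in electronic energy between the minima at the two ends of the path at ωB97M-V/def2-TZVP//B3LYP-D3(BJ)/def2-SVP in the gas phase. The separated molecules give a reaction energy that comes to -59.4 kcal/mol in electronic energy between the separate, relaxed molecules of the two sides at ωB97M-V/def2-TZVP//B3LYP-D3(BJ)/def2-SVP in the gas phase. On the overall energy of the step, the blind forecast of -68.0 kcal/mol for the reaction energy in electronic energy between the separate, relaxed molecules of the two sides at ωB97M-V/def2-TZVP//B3LYP-D3(BJ)/def2-SVP in the gas phase was 8.6 kcal/mol too low.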